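`COC/[C:7](C)=[S+:1]/[O-:4].COC(=O)[CH:8]=[CH2:2]`

Two bonds have to be made, C7-C2 and O4-C8, in the step `COC/[C:7](C)=[S+:1]/[O-:4].COC(=O)[CH:8]=[CH2:2]>>COC[C@@:7]1(C)[S:1][O:4][C@H:8](C(=O)OC)[CH2:2]1`. As I read the drawing, nothing has to break outright. C7-S1 drops to a single bond. C2-C8 drops to a single bond too.

The step drawn here, read from left to right, is a 1,3-dipolar cycloaddition of a sulfine (a thiocarbonyl oxide) to an alkene.

I take the partners one at a time. The dipole is `COC/[C:7](C)=[S+:1]/[O-:4]`. C7 carries a methyl group and a methoxymethyl group and stands double-bonded to S1. S1 carries the formal plus charge and is bonded to O4, which carries the formal minus charge. So C7, S1 and O4 make the chain that has to close up. The alkene is `COC(=O)[CH:8]=[CH2:2]`. C8 bears the methoxycarbonyl group. C2 is the methylene end. I line up the ends: C7 goes to C2, and O4 goes to C8.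

The product is `COC[C@@:7]1(C)[S:1][O:4][C@H:8](C(=O)OC)[CH2:2]1`. I walk round its ring: C7, S1, O4, C8, C2, and back to C7. That makes five atoms, with S1 and O4 side by side. C7 keeps its methyl group and its methoxymethyl group. C8 keeps the ester group. The transition state in the calculation is exo, and the carbonyl group on C8 is s-cis.

Now I need a scale for the path. The level is B3LYP-D3(BJ)/def2-SVP in the gas phase and the energies are given in electronic energy, unless something else is named; a barrier is counted from the complex of the two partners. Bond orders are Wiberg bond orders in the IAO basis.

I watch the gap between C7 and C2, and the gap between O4 and C8. 4% into the stretch of the path in which the bonds change, the electronic energy at B3LYP-D3(BJ)/def2-SVP in the gas phase stands at 9.0 kcal/mol above the complex of the two partners; C7-C2 is 2.66 Å long (bond order 0.06), O4-C8 is 2.64 Å long (0.05).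

Where does the transition state lie for the pair C7-C2 and O4-C8? The transition state comes at 47% of the stretch of the path in which the bonds change.

Is the transition state for closing C7-C2 and O4-C8 early or late? Judged by how far the bond changes have come, the transition state is early.

How high is the barrier to closing C7-C2 and O4-C8? The calculation gives a barrier in electronic energy above the complex of the two partners at B3LYP-D3(BJ)/def2-SVP in the gas phase that comes to 18.8 kcal/mol. Beside it stands a barrier in electronic energy above the complex of the two partners at ωB97M-V/def2-TZVP//B3LYP-D3(BJ)/def2-SVP in the gas phase that comes to 27.8 kcal/mol.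

The path runs in one stage.

I return to C7-C2 and O4-C8. 74% into the stretch of the path in which the bonds change, the electronic energy at B3LYP-D3(BJ)/def2-SVP in the gas phase stands at 6.8 kcal/mol above the complex of the two partners; C7-C2 is 1.76 Å long (bond order 0.84), O4-C8 is 1.97 Å long (0.62). At 74% of that stretch the path is not yet at its end: the energy there lies 33.2 kcal/mol above the minimum at the product end of the path. The step as drawn has a reaction energy of -26.4 kcal/mol in electronic energy between the minima at the two ends of the path at B3LYP-D3(BJ)/def2-SVP in the gas phase. A basis as small as def2-SVP describes oxidised sulfur poorly. On the same geometries the more reliable ωB97M-V/def2-TZVP gives this step a reaction energy of -21.8 kcal/mol.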